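Two new bonds have to be made in `Cl/[CH:4]=[CH:2]/[CH:5]=[CH2:8].C[C:3](C)=[CH:7]C=O>>C[C:3]1(C)[C@@H:4](Cl)[CH:2]=[CH:5][CH2:8][C@@H:7]1C=O`: C8-C7 and C4-C3. Nothing has to be broken outright, but the bonding along the chain has to be rearranged. C7-C3 drops to a single bond. C2-C4 drops to a single bond, and so does C8-C5, while C5-C2 rises to a double bond. The step drawn here, read from left to right, is a Diels-Alder reaction.

With C8-C7 and C4-C3 in place, the atoms C3, C4, C2, C5, C8 and C7 make a six-membered ring. Around that ring, C4 carries the chlorine, C3 carries two methyl groups and C7 carries the formyl group, so the chlorine-bearing carbon ends up bonded directly to the carbon with the two methyl groups.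

The saddle point and the minima on both sides were optimised at B3LYP-D3(BJ)/def2-SVP. Every other level here is a single point on those same structures. At the saddle point the reacting atoms form a ring of six atoms, the approach is exo, and the carbonyl group on C7 is s-cis.

Anyone planning this ring will ask two plain things. How high is the barrier? And how far does that number differ from one level to the next? The setting, unless another is named: electronic energy, B3LYP-D3(BJ)/def2-SVP, the gas phase, with a barrier measured from the separated molecules.

Take the differences first, starting with the level that changes the basis set alone: in electronic energy in the gas phase, the change from B3LYP-D3(BJ)/def2-SVP to B3LYP-D3(BJ)/6-31G(d)//B3LYP-D3(BJ)/def2-SVP moves the barrier, counted from the separated molecules, by 0.6 kcal/mol: the two values count as about the same. Now a different functional on the basis set of the geometry's own level: in electronic energy in the gas phase, the change from B3LYP-D3(BJ)/def2-SVP to PBE0-D3(BJ)/def2-SVP//B3LYP-D3(BJ)/def2-SVP lowers the barrier, counted from the separated molecules, by 1.5 kcal/mol. That same functional then gets another basis set: in electronic energy in the gas phase, the change from B3LYP-D3(BJ)/def2-SVP to PBE0-D3(BJ)/def2-TZVP//B3LYP-D3(BJ)/def2-SVP raises the barrier, counted from the separated molecules, by 1.8 kcal/mol. One further functional remains: in electronic energy in the gas phase, the change from B3LYP-D3(BJ)/def2-SVP to M06-2X/6-311+G(d,p)//B3LYP-D3(BJ)/def2-SVP raises the barrier, counted from the separated molecules, by 2.8 kcal/mol.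

Now the barriers themselves, in the same order. The geometry's own level stands at the head of the list, with a barrier that comes to 15.0 kcal/mol in electronic energy above the separated molecules at B3LYP-D3(BJ)/def2-SVP in the gas phase. Its partner with the other basis set shows a barrier that comes to 15.6 kcal/mol in electronic energy above the separated molecules at B3LYP-D3(BJ)/6-31G(d)//B3LYP-D3(BJ)/def2-SVP in the gas phase. The next level has a barrier that comes to 13.5 kcal/mol in electronic energy above the separated molecules at PBE0-D3(BJ)/def2-SVP//B3LYP-D3(BJ)/def2-SVP in the gas phase. Its companion has a barrier that comes to 16.8 kcal/mol in electronic energy above the separated molecules at PBE0-D3(BJ)/def2-TZVP//B3LYP-D3(BJ)/def2-SVP in the gas phase. The remaining level has a barrier that comes to 17.8 kcal/mol in electronic energy above the separated molecules at M06-2X/6-311+G(d,p)//B3LYP-D3(BJ)/def2-SVP in the gas phase.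

What lies between the two ends of the step, from `C=C/C=C/Cl` and `CC(C)=CC=O` to the ring `CC1(C)[C@@H](Cl)C=CC[C@@H]1C=O`? The geometry's own level has a reaction energy that comes to -40.2 kcal/mol in electronic energy between the separate, relaxed molecules of the two sides at B3LYP-D3(BJ)/def2-SVP in the gas phase. The next in the same order has a reaction energy that comes to -39.8 kcal/mol in electronic energy between the separate, relaxed molecules of the two sides at B3LYP-D3(BJ)/6-31G(d)//B3LYP-D3(BJ)/def2-SVP in the gas phase. Then comes a reaction energy that comes to -49.8 kcal/mol in electronic energy between the separate, relaxed molecules of the two sides at PBE0-D3(BJ)/def2-SVP//B3LYP-D3(BJ)/def2-SVP in the gas phase. After it stands a reaction energy that comes to -43.4 kcal/mol in electronic energy between the separate, relaxed molecules of the two sides at PBE0-D3(BJ)/def2-TZVP//B3LYP-D3(BJ)/def2-SVP in the gas phase. The list closes with a reaction energy that comes to -45.4 kcal/mol in electronic energy between the separate, relaxed molecules of the two sides at M06-2X/6-311+G(d,p)//B3LYP-D3(BJ)/def2-SVP in the gas phase.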